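`C[C:5]#[N+:2][N-:8][C:4](c1ccc(Br)cc1)=[O:9]`

Let us begin with the bonds that have to be made or have to change their order, C5-O9, N8-C4, C5-N2 and C4-O9, and you can find all four in the reaction as drawn: `C[C:5]#[N+:2][N-:8][C:4](c1ccc(Br)cc1)=[O:9]>>C[c:5]1[n:2][n:8][c:4](-c2ccc(Br)cc2)[o:9]1`. The step drawn here, read from left to right, is a ring closure of an N-acyl nitrile imine to a 1,3,4-oxadiazole.

Now read the reactant with me from its left end. What do you meet there? A methyl group on C5, and C5 bears nothing else besides its bond to N2, drawn as a triple bond. N2 carries the formal positive charge and is joined on its other side to N8. N8 carries the formal negative charge and is joined to C4. And what does C4 bear? Two things beyond N8: a para-bromophenyl group, and O9, held by the double bond of a carbonyl group. The chain runs C5, N2, N8, C4, O9, five atoms in a row, with C5 and O9 at its two ends.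

Which bond is new, then? You have one to find: C5-O9 forms and closes those five atoms into a five-membered ring. Count the other three as changes of order. C5-N2 is a double bond in the ring, N8-C4 rises to a double bond, and C4-O9 drops to a single bond. The formal charges on N2 and N8 are gone. O9 now bears two ring carbons, C4 and C5, and each of these carbons keeps its substituent. Does any atom leave? None does: both sides of the reaction hold the same atoms.

Electronic energies in the gas phase, barriers from the reactant at its lowest located minimum; both levels on geometries from B3LYP-D3(BJ)/def2-SVP. 7.9 kcal/mol at B3LYP/def2-SVP, 7.1 kcal/mol at B3LYP-D3(BJ)/def2-SVP: this step's barrier moves by -0.8 kcal/mol between the two. Eight of ten of the 97 steps of its class computed alike show a move between -1.2 kcal/mol and -0.8 kcal/mol, with a median of -1.1 kcal/mol: this step lies at the upper edge of that span. For a next step of this class computed alike: add the class's median to the barrier at B3LYP/def2-SVP and allow for 0.3 kcal/mol: in eight of ten or more of these steps the sum lay that near the barrier at B3LYP-D3(BJ)/def2-SVP. For this step the sum is 6.8 kcal/mol and the barrier at B3LYP-D3(BJ)/def2-SVP 7.1 kcal/mol: 0.3 kcal/mol apart, within the allowance; with nothing added the two barriers lie 0.8 kcal/mol apart; this step is itself among the 97 steps counted.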